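A methoxy group and a cyclopropyl group stand on neighbouring carbons of a four-membered ring in the reaction `CO[C@H:1]1[C:4](=O)[CH:8]=[C:2]1C1CC1>>CO/[CH:1]=[C:2](\C1CC1)[CH:8]=[C:4]=O`. The step drawn here, read from left to right, is an electrocyclic ring opening of a cyclobutenone to a vinylketene. The reactant `CO[C@H:1]1[C:4](=O)[CH:8]=[C:2]1C1CC1` has the ring atoms C1, C4, C8 and C2 in that sequence, with C2 joined back to C1. C1 is a saturated stereocentre: it bears the methoxy group through oxygen and one hydrogen, and its ring neighbours are the carbonyl carbon C4 and the alkene carbon C2. C4 carries the carbonyl oxygen and has no other substituent outside the ring. C8 bears one hydrogen and is joined to C2 by the ring double bond. C2 carries the cyclopropyl group, whose three-membered ring stands apart from the bonds that change. The ring opens at C4-C1, the single bond between the carbonyl carbon and the methoxy-bearing carbon: C4-C1 breaks. C4-C8 rises to a double bond, C2-C1 rises to a double bond, and C8-C2 drops to a single bond. The methoxy group, the cyclopropyl group and the hydrogens stay on their carbons. In the product `CO/[CH:1]=[C:2](/[CH:8]=[C:4]=O)C1CC1`, the four-membered ring is gone and C4 is the ketene carbon, doubly bonded to C8 and to its oxygen. C1 is no longer a stereocentre: it bears the methoxy group and one hydrogen on the new C2-C1 double bond, and the structure as drawn places the methoxy group cis to the cyclopropyl group across that bond. Counted from the reactant at its lowest located minimum; in this class one molecule passes through the saddle point; all at B3LYP-D3(BJ)/def2-SVP in the gas phase, the geometries and harmonic frequencies too. Zero-point energy is what a molecule's vibrations keep at absolute zero; a barrier takes in its change from starting point to saddle point. 20.9 kcal/mol in electronic energy, 19.2 kcal/mol with zero-point energy: a correction of -1.7 kcal/mol. Over 606 counted reactions of the class: a median of -1.7 kcal/mol, -1.9 kcal/mol to -1.5 kcal/mol for four in five. A margin of 0.2 kcal/mol around the electronic barrier less 1.7 kcal/mol took in at least four in five of these reactions: keep it for a further reaction. Here: 19.2 kcal/mol with the median correction, 19.2 kcal/mol by the calculation: 0.0 kcal/mol apart, inside the margin.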